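`[H]/N=[C:9](\C)[OH:6].C=[C:2]=[O:1]`

Look at the ring in which the bonds change: at the saddle point the reacting atoms C2, O1, C9 and O6 form a ring of four. Where do these atoms come from? The imidic acid `[H]/N=[C:9](\C)[OH:6]` brings C9 and its hydroxyl oxygen O6. The ketene `C=[C:2]=[O:1]` brings the carbonyl carbon C2 and its oxygen O1.

Now read the product, `[H]/N=[C:9](\C)[O:1][C:2](=C)[OH:6]`. The hydroxyl oxygen is attached to the ketene carbon there: C2-O6 forms. The ketene oxygen is attached to the imine carbon: C9-O1 forms. The old link C9-O6 breaks. And C2-O1, drawn double in the ketene, drops to a single bond. So the hydroxyl group and the ketene oxygen swap places on C9, all within one step.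

What do you need to know next? How high is the saddle point, and how does the answer depend on the level at which you ask? You need a convention for that: barriers are counted from the separated molecules; unless something else is named they are given in electronic energy, in the gas phase, at B3LYP-D3(BJ)/def2-SVP. The saddle point and the minima beside it were optimised at that level, and the other levels are single points on those structures.

Take the shifts before the barriers. What does the dispersion term do? As computed, at B3LYP-D3(BJ)/def2-SVP, in electronic energy, the D3(BJ) dispersion term lowers the barrier, counted from the separated molecules, by 4.2 kcal/mol. And what does a change of both functional and basis set do? Here in electronic energy in the gas phase, the change from B3LYP-D3(BJ)/def2-SVP to M06-2X/def2-TZVP//B3LYP-D3(BJ)/def2-SVP raises the barrier, counted from the separated molecules, by 4.4 kcal/mol.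

Now the barriers themselves, one name after another: keeping the structures of the saddle point and of the minima on both sides as B3LYP-D3(BJ)/def2-SVP gave them, the barrier in electronic energy above the separated molecules in the gas phase is 47.8 kcal/mol at B3LYP-D3(BJ)/def2-SVP, 52.0 kcal/mol at B3LYP/def2-SVP and 52.2 kcal/mol at M06-2X/def2-TZVP.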